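`C[C:2]#[N+:3][O-:9].C[C:8]1=[CH:6]CCCC1=O>>C[C:2]1=[N:3][O:9][C@H:6]2CCCC(=O)[C@@:8]12C`

`FC(F)(F)[C:2]#[N+:3][O-:9].C[C:8]1=[CH:6]CCCC1=O>>C[C@:8]12C(=O)CCC[C@H:6]1[O:9][N:3]=[C:2]2C(F)(F)F`

The two reactions shown share their class: either one, taken from left to right as drawn, is a 1,3-dipolar cycloaddition of a nitrile oxide to an alkene.

In the methyl member and the trifluoromethyl member alike, the alkene on the left-hand side is the same molecule, a six-membered ring ketone whose double bond joins C6 to C8, and C8 carries a methyl group. Its partner on that side is in each member a nitrile oxide, an open chain of C2, N3 and O9 with a triple bond between C2 and N3, a positive formal charge on N3 and a negative one on O9. The right-hand side of each member holds one molecule, with no formal charges. It has two rings: the six-membered ring of the alkene and a new five-membered ring of C2, N3, O9, C6 and C8, the two sharing C6 and C8. Two bonds form, C2-C8 and O9-C6, and they close the new ring. No drawn bond breaks. C8-C6 drops to a single bond, and C2-N3 drops to a double bond. The one group that is changed stands on C2: a methyl group in the methyl member, a trifluoromethyl group in the trifluoromethyl member. On the left-hand side it is bonded to C2, the carbon end of the nitrile oxide. On the right-hand side it is bonded to the same atom, now a ring atom with a double bond to N3 and a single bond to C8. On both sides, then, the group sits directly on an atom whose bonds change.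

Gas phase and electronic energy are common to the four reaction energies; the structures of reactants and products were optimised once, at B3LYP-D3(BJ)/def2-SVP, and both levels use them; lower means further towards the negative; at 1.0 kcal/mol or less apart, two reaction energies are too close to call; right-hand side less left-hand side, taken between the separate, relaxed molecules of the two sides: that is either member's reaction energy.

The methyl member's reaction energy at B3LYP-D3(BJ)/def2-SVP amounts to -36.8 kcal/mol, the trifluoromethyl member's to -44.3 kcal/mol; the difference comes to 7.5 kcal/mol, and the lower value belongs to the trifluoromethyl member.

For the reaction energy at B3LYP-D3(BJ)/def2-TZVP the calculation returns -32.2 kcal/mol for the methyl member and -37.9 kcal/mol for the trifluoromethyl member; the two differ by 5.7 kcal/mol, with the trifluoromethyl member the lower.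

The trifluoromethyl member's reaction energy less the methyl member's equals the energy of an exchange on paper, in which the trifluoromethyl member's reaction runs forwards and the methyl member's backwards.

The methyl member's reaction energy shifts by +4.6 kcal/mol between B3LYP-D3(BJ)/def2-SVP and B3LYP-D3(BJ)/def2-TZVP; the trifluoromethyl member's shifts by +6.4 kcal/mol; the difference reads -7.5 kcal/mol at B3LYP-D3(BJ)/def2-SVP and -5.7 kcal/mol at B3LYP-D3(BJ)/def2-TZVP and so changes by 1.8 kcal/mol.

In this class, where 865 pairs of 961 reactions are counted, signs aside, the median is 4.4 kcal/mol for a reaction energy's shift and 0.5 kcal/mol for a difference's change, and 0.9 kcal/mol bounds the change in eight pairs out of ten; for the 624 pairs that can be ranked at B3LYP-D3(BJ)/def2-SVP, the ranking at B3LYP-D3(BJ)/def2-TZVP is the same in 541, reversed in none and too close to call in 83; that count includes this pair.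

If a further pair from the class is to be judged, the difference at B3LYP-D3(BJ)/def2-SVP serves as the estimate at B3LYP-D3(BJ)/def2-TZVP, to within 0.9 kcal/mol eight times out of ten; the lower member stays the lower in 541 of 624 pairs that can be ranked; one reaction energy alone shifts by 4.4 kcal/mol in the median, at least double the 0.5 kcal/mol of a difference; the accuracy of either level is not what these counts test.

Carried over unchanged, this pair's difference would be off by 1.8 kcal/mol, outside the 0.9 kcal/mol allowed; the trifluoromethyl member stays the lower member, at B3LYP-D3(BJ)/def2-SVP and at B3LYP-D3(BJ)/def2-TZVP.

How often such an estimate holds was counted on some computed cases of the class; for further cases it may hold less often.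

On the same geometries the more reliable ωB97M-V/def2-TZVP gives reaction energies of -44.2 kcal/mol for the methyl member and -51.2 kcal/mol for the trifluoromethyl member.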